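Two bonds have to form in `CC(=O)/[CH:4]=[N+:7](/C)[O-:6].COC[N:2]=[CH2:9]>>COC[N:2]1[C@H:4](C(C)=O)[N:7](C)[O:6][CH2:9]1`: C4-N2 and O6-C9. C4-N7 drops to a single bond, and N2-C9 drops to a single bond. C4 carries the carbonyl group and N2 the methoxymethyl group. In the left-hand partner, N7 bears a formal positive charge and O6 a formal negative charge; the product as drawn has neither charge. N2, C4, N7, O6 and C9 end up in a ring of five atoms. As drawn, from left to right, this step is a 1,3-dipolar cycloaddition of a nitrone to an imine. The transition state is exo, with the carbonyl group on C4 s-trans to the reacting C4-N7 double bond.

How high does this step stand, and what exactly does the word barrier mean for it? Does the number stay put from one kind of energy to the next, from one method to another, from one medium to another? Throughout, the level is ωB97M-V/def2-TZVP//B3LYP-D3(BJ)/def2-SVP in the gas phase and the energies are given in electronic energy, unless something else is named; a barrier is counted from the separated molecules. The starting figure is a barrier in electronic energy above the separated molecules at ωB97M-V/def2-TZVP//B3LYP-D3(BJ)/def2-SVP in the gas phase that comes to 13.2 kcal/mol. With the zero-point energy counted, the calculation arrives at a barrier in electronic energy with zero-point energy above the separated molecules at ωB97M-V/def2-TZVP//B3LYP-D3(BJ)/def2-SVP in the gas phase that comes to 14.9 kcal/mol. The enthalpy of activation is the difference in enthalpy between the saddle point and the separated molecules, which takes in the vibrational energy and the thermal terms alongside the electronic energy. For this step, the calculation places a barrier in enthalpy above the separated molecules at ωB97M-V/def2-TZVP//B3LYP-D3(BJ)/def2-SVP in the gas phase that comes to 14.1 kcal/mol. Free energy brings the next figure, a barrier in free energy (harmonic, 1 atm) above the separated molecules at ωB97M-V/def2-TZVP//B3LYP-D3(BJ)/def2-SVP in the gas phase that comes to 28.7 kcal/mol. With the low modes treated after Grimme, the calculation reaches a barrier in free energy (low modes after Grimme, 1 atm) above the separated molecules at ωB97M-V/def2-TZVP//B3LYP-D3(BJ)/def2-SVP in the gas phase that comes to 28.9 kcal/mol. Under the other standard state, the harmonic treatment yields a barrier in free energy (harmonic, 1 M) above the separated molecules at ωB97M-V/def2-TZVP//B3LYP-D3(BJ)/def2-SVP in the gas phase that comes to 26.8 kcal/mol, and the treatment of low modes yields a barrier in free energy (low modes after Grimme, 1 M) above the separated molecules at ωB97M-V/def2-TZVP//B3LYP-D3(BJ)/def2-SVP in the gas phase that comes to 27.0 kcal/mol.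

The structures can stay fixed while the method for the energy is exchanged. What does each method give for the same saddle point? On the geometries optimised at B3LYP-D3(BJ)/def2-SVP, the saddle point's and those of the minima on both sides, the barrier in electronic energy above the separated molecules in the gas phase comes to 9.6 kcal/mol at B3LYP-D3(BJ)/def2-SVP, 19.4 kcal/mol at B3LYP/6-31G(d), 13.8 kcal/mol at M06-2X/def2-TZVP, 15.0 kcal/mol at ωB97X-D/6-311+G(d,p) and 13.2 kcal/mol at ωB97M-V/def2-TZVP. Each of the others can then be read against the method that produced the geometries. Set against B3LYP-D3(BJ)/def2-SVP, B3LYP/6-31G(d)//B3LYP-D3(BJ)/def2-SVP raises the barrier, counted from the separated molecules, by 9.8 kcal/mol, both in electronic energy in the gas phase. In the same comparison, set against B3LYP-D3(BJ)/def2-SVP, M06-2X/def2-TZVP//B3LYP-D3(BJ)/def2-SVP raises the barrier, counted from the separated molecules, by 4.2 kcal/mol, both in electronic energy in the gas phase. Likewise, set against B3LYP-D3(BJ)/def2-SVP, ωB97X-D/6-311+G(d,p)//B3LYP-D3(BJ)/def2-SVP raises the barrier, counted from the separated molecules, by 5.4 kcal/mol, both in electronic energy in the gas phase.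

The medium comes last, with two solvents and two continuum models. Going from the gas phase to a conductor-like polarizable continuum model of toluene at B3LYP-D3(BJ)/def2-SVP, in electronic energy, raises the barrier, counted from the separated molecules, by 2.4 kcal/mol, and going from the gas phase to the SMD (solvation model based on density) continuum model of toluene at B3LYP-D3(BJ)/def2-SVP, in electronic energy, raises the barrier, counted from the separated molecules, by 2.2 kcal/mol. Going from the gas phase to a conductor-like polarizable continuum model of acetonitrile at B3LYP-D3(BJ)/def2-SVP, in electronic energy, raises the barrier, counted from the separated molecules, by 4.4 kcal/mol, and going from the gas phase to the SMD (solvation model based on density) continuum model of acetonitrile at B3LYP-D3(BJ)/def2-SVP, in electronic energy, raises the barrier, counted from the separated molecules, by 3.6 kcal/mol.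

Where does the step lead? The path closes with a reaction energy of -11.2 kcal/mol in electronic energy between the minima at the two ends of the path at B3LYP-D3(BJ)/def2-SVP in the gas phase. The step shows a reaction energy of -18.7 kcal/mol in electronic energy between the minima at the two ends of the path at ωB97M-V/def2-TZVP//B3LYP-D3(BJ)/def2-SVP in the gas phase.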